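`CC(=O)O/[CH:9]=[CH:5]/[CH:3]=[CH2:2].C=C[CH:4]=[O:1]`

An acetate group sits on C9, one end of the diene `CC(=O)O/[CH:9]=[CH:5]/[CH:3]=[CH2:2]`, joined to that carbon through its ester oxygen, and the other end of the diene, C2, is an unsubstituted methylene. Between those ends, C5 and C3 each carry one hydrogen, and the double bond from C9 to C5 is drawn trans. In the aldehyde `C=C[CH:4]=[O:1]`, C4 carries one hydrogen and a vinyl group, and O1 is the carbonyl oxygen. The reaction as drawn is `CC(=O)O/[CH:9]=[CH:5]/[CH:3]=[CH2:2].C=C[CH:4]=[O:1]>>C=C[C@@H:4]1[C@@H:9](OC(C)=O)[CH:5]=[CH:3][CH2:2][O:1]1`. As drawn, from left to right, this step is a hetero-Diels-Alder reaction of a diene with a heterodienophile.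

Two bonds form between the two molecules: C9-C4 joins the acetate-bearing end of the diene to the aldehyde carbon, and C2-O1 joins the methylene end to the aldehyde oxygen. C9-C5 drops to a single bond, and C3-C2 drops to a single bond. C5-C3 rises to a double bond. C4-O1 drops to a single bond. The product `C=C[C@@H:4]1[C@@H:9](OC(C)=O)[CH:5]=[CH:3][CH2:2][O:1]1` has a new six-membered ring with O1 as its one oxygen. In that ring, C4 bears the vinyl group and a hydrogen, C9 bears the acetate group and a hydrogen, and C2 is a methylene on O1. C4 and C9 are now stereocentres.

The two barriers told here count from the separated molecules; in this class two molecules meet at the saddle point; all at B3LYP-D3(BJ)/def2-SVP, geometries and harmonic frequencies too, as ideal gases at 298.15 K and 1 atm each. The Gibbs free energy of activation is the electronic barrier plus the changes in zero-point energy and thermal enthalpy, plus the entropy term, which is minus the temperature times the change in entropy. +15.6 kcal/mol: that is the correction of this step, whose barrier is 21.3 kcal/mol in electronic energy and 36.9 kcal/mol in free energy. Two molecules become one unit at the saddle point, so free motion turns into vibration: the entropy term alone comes to +14.7 kcal/mol. Counted over 630 of the class's steps, the correction has a median of +15.1 kcal/mol; the middle four fifths reach from +14.2 kcal/mol to +15.9 kcal/mol; the step told here lies inside that range. An estimate for a further step of the class: its electronic barrier and 15.1 kcal/mol on top, give or take 0.9 kcal/mol; at least four counted steps in five bear that out. 21.3 kcal/mol plus 15.1 kcal/mol makes 36.4 kcal/mol; computed: 36.9 kcal/mol; the gap, 0.5 kcal/mol, lies inside the margin.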